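Student: What happens when this diazo imine closes to a triazole, and how high is the barrier?

Tutor: Begin with the groups that sit on the reacting atoms in `C[C:6](/[CH:9]=[N:4]/c1ccc(-c2ncco2)cc1)=[N+:5]=[N-:2]>>C[c:6]1[cH:9][n:4](-c2ccc(-c3ncco3)cc2)[n:2][n:5]1`. C6 carries a methyl group and is doubly bonded to N5, which is doubly bonded in turn to N2, so C6 is the carbon of a diazo group. As drawn, N5 bears the formal positive charge and N2 the formal negative one. The third substituent on C6 is C9, a carbon with one hydrogen on it, and C9 is doubly bonded to N4. N4 is the imine nitrogen, and its substituent is a benzene ring that carries, at the para position, an oxazole ring. The oxazole is joined through its carbon between nitrogen and oxygen. Neither of those two rings holds a labelled atom. Now walk along the chain: N2, N5, C6, C9, N4. Both ends of that chain are nitrogen atoms. N4-N2 forms, and this new bond closes a ring. It is the one bond that forms, and none breaks, so the reactant and the product are isomers. The product is a triazole: a five-membered ring of three nitrogen atoms and two carbon atoms. Every group stays where it was: the methyl group on C6, the hydrogen on C9, the aryl group on N4. Write the ring with alternating single and double bonds and the rest can be read off. C9-C6 rises to a double bond. N4-C9 drops to a single bond, and so does C6-N5. The formal charges on N5 and N2 are gone in the product, which is drawn with none. So how high is the barrier on the way from the open chain to the triazole?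

No structure was relaxed in a solvent: each number there rests on single points at the gas-phase geometries and is set against the gas phase; energies are electronic, at B3LYP-D3(BJ)/def2-SVP, the barrier counted from the minimum at the reactant end of the path; 0.5 kcal/mol or less counts as about the same. For this ring closure the calculation finds a barrier of 6.7 kcal/mol in the gas phase. With the conductor-like model, acetonitrile raises the barrier by 0.8 kcal/mol; toluene raises it by 0.4 kcal/mol: the second counts as about the same as in the gas phase. With SMD, acetonitrile raises the barrier by 0.2 kcal/mol; toluene lowers it by 0.3 kcal/mol: both count as about the same as in the gas phase. The two continuum models part most for toluene: SMD gives a barrier 0.7 kcal/mol lower than the conductor-like model. Charges are IAO charges. The labelled atoms are N2 and N5 of the diazo group, C6 and C9 of the chain, and the imine nitrogen N4; at them N4-N2 forms, C9-C6 rises to a double bond and N4-C9 drops to a single bond, as does C6-N5. Signs aside, the labelled atoms bear 0.23 e less charge at the transition state than at the reactant end of the path. Of every 100 steps computed alike whose labelled atoms bear over 0.10 e less charge, signs aside, at the transition state, acetonitrile in the conductor-like model lowers the barrier in 31, leaves it about the same in 35 and raises it in 34: this step is one of the 34 with the higher barrier; in SMD acetonitrile leaves this step's barrier about the same.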